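`Nc1c[nH][n:6][cH:1]1`

Start with what surrounds the reacting atoms: C1 bears H1 and has the amino-bearing ring carbon on one side and N6 on the other, and the second neighbour of N6 is a ring nitrogen carrying its own hydrogen. The step as drawn is `Nc1c[nH][n:6][cH:1]1>>Nc1[cH+][nH][nH:6][c-:1]1`. The bonds that change in this step: a hydrogen-nitrogen bond forms and a carbon-hydrogen bond breaks; the members of its class, steps that start from one molecule, drawn from two public data sets and recomputed here, share this pattern. Membership goes by the changing bonds and by which of them share an atom, not by what else the molecule bears; the largest member has 9 non-hydrogen atoms. The reactant is an aminopyrazole, a neutral five-membered ring of three carbons and two adjacent nitrogens, with the amino group on the ring carbon opposite the nitrogen pair. The third ring carbon, bonded to the amino-bearing carbon and to the hydrogen-bearing nitrogen, carries one hydrogen of its own. N6 is the ring nitrogen with no hydrogen on it. C1 and N6 are bonded directly to each other, and H1 changes between these two neighbours: C1-H1 breaks and N6-H1 forms. New in the product: N6 now bears the former H1, so both ring nitrogens carry a hydrogen; C1 has no hydrogen and is drawn with a formal negative charge; the third ring carbon is drawn with a formal positive charge. The two charged carbons both flank the amino-bearing carbon. The two barriers are taken from the minimum at the reactant end of the path; one level serves throughout, B3LYP-D3(BJ)/def2-SVP in the gas phase, for geometries and harmonic frequencies too; in this class one molecule passes through the saddle point. No vibration is ever at rest; what all of them keep at absolute zero is the zero-point energy, and its change enters the barrier. In electronic energy the barrier is 79.4 kcal/mol, with zero-point energy 75.4 kcal/mol: this step's correction comes to -4.0 kcal/mol. 197 steps counted for the class: a median correction of -3.7 kcal/mol, four in five between -4.3 kcal/mol and -3.2 kcal/mol; this step's correction lies inside that range. Taking 3.7 kcal/mol off the electronic barrier of each of these steps gave the one with zero-point energy to within 0.6 kcal/mol in at least four cases in five: the margin to keep. What the median correction gives here, 75.7 kcal/mol, misses the computed 75.4 kcal/mol by 0.3 kcal/mol: inside the margin.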